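In `CC/[CH:5]=[N+:9](/C)[O-:6].CCO[C:1]#[CH:3]>>CCO[C:1]1=[CH:3][O:6][N:9](C)[C@H:5]1CC`, the carbon C5 carries an ethyl group and a hydrogen, and its double bond runs to N9, which bears a methyl group, a formal positive charge and O6, the atom with the formal negative charge. In the other molecule, C1 carries an ethoxy group and C3 a hydrogen, and a triple bond joins these two carbons. The step drawn here, read from left to right, is a 1,3-dipolar cycloaddition of a nitrone to an alkyne.

Two bonds form, C5-C1 and O6-C3. C5-N9 drops to a single bond, and C1-C3 stands as a double bond in the product. That product is a ring of five atoms, C1, C3, O6, N9 and C5, with the ethoxy group on C1 and the ethyl group on C5. At the saddle point the reacting atoms form a ring of five atoms. The saddle point and the minima on both sides were optimised at B3LYP-D3(BJ)/def2-SVP, and each other level discussed here is a single point on those geometries.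

How high is this saddle point at the level of its own geometry? What does each of the other levels give, and by how much does each number differ from the first? This discussion is confined to one saddle point and these three levels. Unless something else is named, an energy here is an electronic energy at B3LYP-D3(BJ)/def2-SVP in the gas phase and a barrier is counted from the separated molecules. For the step as drawn, the calculation finds a 9.9 kcal/mol barrier above the separated molecules, in electronic energy at B3LYP-D3(BJ)/def2-SVP in the gas phase. A change of basis set comes next, and the single points give a 14.7 kcal/mol barrier above the separated molecules, in electronic energy at B3LYP-D3(BJ)/def2-TZVP//B3LYP-D3(BJ)/def2-SVP in the gas phase. A change of functional, with the basis set of the optimisation, gives an 8.7 kcal/mol barrier above the separated molecules, in electronic energy at PBE0-D3(BJ)/def2-SVP//B3LYP-D3(BJ)/def2-SVP in the gas phase.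

The two ends of the step can be put to the same three levels. At the level of the geometry, the step has a 9.9 kcal/mol barrier above the separated molecules, in electronic energy at B3LYP-D3(BJ)/def2-SVP in the gas phase as its barrier and a reaction energy of -52.6 kcal/mol between the separate, relaxed molecules of the two sides, in electronic energy at B3LYP-D3(BJ)/def2-SVP in the gas phase. The change of basis set gives a reaction energy of -45.2 kcal/mol between the separate, relaxed molecules of the two sides, in electronic energy at B3LYP-D3(BJ)/def2-TZVP//B3LYP-D3(BJ)/def2-SVP in the gas phase. The change of functional gives a reaction energy of -59.5 kcal/mol between the separate, relaxed molecules of the two sides, in electronic energy at PBE0-D3(BJ)/def2-SVP//B3LYP-D3(BJ)/def2-SVP in the gas phase.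

What remains is the size of each shift in the barrier, taken in the same sequence of levels. With B3LYP-D3(BJ)/def2-SVP as the reference, B3LYP-D3(BJ)/def2-TZVP//B3LYP-D3(BJ)/def2-SVP gives a barrier, counted from the separated molecules, that is 4.8 kcal/mol higher, in electronic energy in the gas phase. For the remaining level, with B3LYP-D3(BJ)/def2-SVP as the reference, PBE0-D3(BJ)/def2-SVP//B3LYP-D3(BJ)/def2-SVP gives a barrier, counted from the separated molecules, that is 1.2 kcal/mol lower, in electronic energy in the gas phase.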